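Which groups sit on or next to the reacting atoms in `C=CC[N+:8](=[CH2:9])[O-:2].CS[C:4]#[CH:1]>>C=CC[N:8]1[CH2:9][CH:1]=[C:4](SC)[O:2]1`? The step drawn here, read from left to right, is a 1,3-dipolar cycloaddition of a nitrone to an alkyne.

On the nitrone, `C=CC[N+:8](=[CH2:9])[O-:2]`, N8 bears a positive formal charge. It is bonded to O2, which bears a negative formal charge, by a single bond, to C9 by a double bond, and to an allyl group by a single bond. C9 is a methylene end with two hydrogens and no further substituent. The allyl group ends in a carbon-carbon double bond of its own, and that double bond stands unchanged on both sides of the reaction as drawn.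

What sits at the two alkyne carbons? In `[CH:1]#[C:4]SC`, C1 and C4 are joined by a triple bond. C1 is the terminal carbon and bears one hydrogen. C4 bears a methylthio group, attached through sulfur.

Which atoms of the two molecules become bonded? Two bonds form in the same step. C9-C1 joins the methylene end of the nitrone to the terminal alkyne carbon, and O2-C4 joins the oxygen of the nitrone to the carbon that bears the methylthio group.

What becomes of the multiple bonds? C9-N8 drops to a single bond, and C1-C4 drops to a double bond.

What is new in the product? `C=CC[N:8]1[CH2:9][CH:1]=[C:4](SC)[O:2]1` holds a five-membered ring of N8, C9, C1, C4 and O2, and it is drawn with no formal charges. C4 now bears O2, the methylthio group and the double bond to C1, while C9 has become a ring methylene.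

Electronic energies in the gas phase, barriers from the separated molecules; both levels on geometries from B3LYP-D3(BJ)/def2-SVP.

This step's barrier is 5.1 kcal/mol at B3LYP-D3(BJ)/def2-SVP and 11.5 kcal/mol at ωB97M-V/def2-TZVP: it moves by +6.4 kcal/mol.

Over 194 steps of the class, computed alike, that change has a median of +4.8 kcal/mol; its middle eight tenths run from +3.5 kcal/mol to +5.6 kcal/mol: this step lies over the upper end of that span.

For a next step of this class computed alike: add the class's median to the barrier at B3LYP-D3(BJ)/def2-SVP and allow for 1.3 kcal/mol: so near the sum came to the barrier at ωB97M-V/def2-TZVP in eight of ten or more of these steps.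

On this step itself 5.1 kcal/mol with the median added gives 9.9 kcal/mol, 1.6 kcal/mol from the 11.5 kcal/mol at ωB97M-V/def2-TZVP: outside that allowance.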